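Which bonds change between the labelled atoms in the step `F/[CH:4]=[CH:6]/[CH:2]=[CH2:9].O=C[CH:1]=[CH2:5]>>O=C[C@@H:1]1[C@@H:4](F)[CH:6]=[CH:2][CH2:9][CH2:5]1`, and what barrier does each of two kinds of calculation give for it?

As drawn, fluorine sits on C4 and a formyl group sits on C1, and each of these carbons is a reacting atom. In `[CH2:9]=[CH:2]/[CH:6]=[CH:4]/F`, the carbons C4, C6, C2 and C9 form an open chain. C4 is one end of that chain, and C9, the other end, is a methylene end. In `[CH2:5]=[CH:1]C=O`, C1 is bonded to the carbon of the formyl group, and C5 is a second methylene end. As drawn, from left to right, this step is a Diels-Alder reaction.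

The first molecule is a diene that bears fluorine, drawn with fluorine and the rest of the chain trans across C6-C4. Its two double bonds are C6-C4 and C9-C2, linked by the single bond C2-C6. The second molecule is acrolein, with its double bond at C5-C1. The carbon-oxygen double bond of the formyl group stands on both sides of the equation as drawn, and it is absent from the bonds that change.

Two bonds form: C9-C5 joins the two methylene ends, and C4-C1 joins the carbon bearing fluorine to the carbon bearing the formyl group. C2-C6 rises to a double bond. C9-C2 drops to a single bond, C6-C4 drops to a single bond, and C5-C1 drops to a single bond. At the saddle point the reacting atoms form a ring of six atoms, and the transition state is exo, with acrolein's carbonyl group s-cis to the C5-C1 double bond.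

The product is a cyclohexene. Its new six-membered ring has neighbouring stereocentres at C1, which bears the formyl group, and at C4, which bears fluorine.

Barriers from the separated molecules, in electronic energy, in the gas phase, on geometries optimised at B3LYP-D3(BJ)/def2-SVP. From B3LYP-D3(BJ)/def2-SVP to B3LYP-D3(BJ)/def2-TZVP this step's barrier goes from 9.6 kcal/mol to 13.7 kcal/mol: by +4.1 kcal/mol. Eight of ten of the 3,831 steps of its class computed alike show a move between +3.3 kcal/mol and +5.1 kcal/mol, with a median of +4.1 kcal/mol: this step lies inside that span. Add the class's median to a barrier at B3LYP-D3(BJ)/def2-SVP: in eight of ten or more of these steps the sum lay within 1.0 kcal/mol of the barrier at B3LYP-D3(BJ)/def2-TZVP; on a next step of the class allow for as much. On this step itself 9.6 kcal/mol with the median added gives 13.7 kcal/mol, 0.0 kcal/mol from the 13.7 kcal/mol at B3LYP-D3(BJ)/def2-TZVP: within that allowance.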